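Which bonds change in the step `CS[CH:6]=[C:8]=O.C1C[CH:5]=[CH:9]O1>>CS[C@@H:6]1[C:8](=O)[C@H:9]2OCC[C@@H:5]12`, between which atoms, and what barrier does the calculation find for it? C6 of the ketene carries a hydrogen and a sulfur atom with a methyl group, and its neighbour C8 carries the oxygen; the other molecule is a five-membered ring of four carbons and one oxygen, in which C9 carries a hydrogen and is joined to the ring oxygen, while C5 carries a hydrogen and is joined to a ring methylene group. The step drawn here, read from left to right, is a [2+2] cycloaddition of a ketene with an alkene to a cyclobutanone. Two bonds form: C6-C5 joins the sulfur-bearing carbon of the ketene to the alkene carbon next to the ring methylene group, and C8-C9 joins the carbonyl carbon to the alkene carbon next to the ring oxygen. C6-C8 drops to a single bond, and C9-C5 drops to a single bond. In the product the four-membered ring runs C6, C8, C9, C5, and it shares C9-C5 with the five-membered ring. The product is drawn with a defined configuration at C5, C6 and C9. A barrier is counted from the separated molecules; the geometries are those optimised in the gas phase, and a solvent model enters by single-point energies on them; the barriers told here are electronic energies, all at B3LYP-D3(BJ)/def2-SVP. In the gas phase this step's barrier is 17.8 kcal/mol; in a conductor-like polarizable continuum model of acetonitrile it is 14.7 kcal/mol: a change of -3.1 kcal/mol. Across the 72 steps counted in this class, a median shift of -3.5 kcal/mol is found, and a span of -5.8 kcal/mol to -1.8 kcal/mol for eight of ten; this step is one of the counted; it lies within that span. Where a further step of this class comes in, take 3.5 kcal/mol off the value in the gas phase, and the result estimates that step's barrier in the conductor-like model of acetonitrile, in most cases within 2.3 kcal/mol, the farthest that the span runs from its median; the margin is as wide as the shift scatters in the class and says nothing of a model's accuracy; at 2.3 kcal/mol the margin is over half of the median's 3.5 kcal/mol: the rule says which way the barrier shifts rather than how far. This step's barrier by the rule is 17.8 kcal/mol less 3.5 kcal/mol, which is 14.3 kcal/mol; computed in the conductor-like model of acetonitrile, the barrier is 14.7 kcal/mol, a distance of 0.4 kcal/mol, inside the margin; with nothing taken off the gap would be 3.1 kcal/mol.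

How often such an estimate holds was counted on some computed cases of the class; for further cases it may hold less often.

B3LYP-D3(BJ)/def2-SVP puts this step's gas-phase barrier too low: on the same geometries ωB97M-V/def2-TZVP gives 25.9 kcal/mol.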